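Which bonds have to be made and which broken in `CN(C)C(=O)[C:4]1=[N:8][C@@H:2](C)[CH2:6]1>>CN(C)C(=O)[C:4](=[CH2:6])/[N:8]=[CH:2]/C`? C6-C2 breaks. C6-C4 rises to a double bond, N8-C2 rises to a double bond, and C4-N8 drops to a single bond. No new pair of atoms becomes bonded: the only link that is lost is the one between C6 and C2.

What does the starting structure look like? `C[C@H:2]1[CH2:6][C:4](C(=O)N(C)C)=[N:8]1` is a four-membered ring of C2, C6, C4 and N8, with one double bond in it, between C4 and N8. C4 carries the dimethylamide group. C2 carries a methyl group and one hydrogen and is a stereocentre. C6 is the methylene of the ring, with two hydrogens.

What does the ring become? `[CH2:6]=[C:4](/[N:8]=[CH:2]/C)C(=O)N(C)C` is an open chain of the same four atoms in the order C6, C4, N8, C2. C6 is now a methylene end, doubly bonded to C4. C4 keeps the dimethylamide group and is singly bonded to N8. N8 is doubly bonded to C2, and C2 keeps its methyl group and its hydrogen.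

Where has the double bond gone? The carbon-nitrogen double bond stands between C4 and N8 in the ring and between N8 and C2 in the chain, and the chain has a carbon-carbon double bond besides, between C6 and C4.

Does anything else take part? The dimethylamide group is drawn alike on both sides, and nothing enters or leaves: one molecule opens to an isomer of itself.

How high is the saddle point between these two structures?

Each number in a solvent rests on single points at the gas-phase geometries, in electronic energy at B3LYP-D3(BJ)/def2-SVP, and is set against the gas phase; the barrier is counted from the minimum at the reactant end of the path; up to 0.5 kcal/mol counts as about the same. For the opening of the ring the calculation finds a barrier of 32.1 kcal/mol in the gas phase.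

The conductor-like model lowers the barrier by 0.5 kcal/mol in acetonitrile and lowers it by 0.2 kcal/mol in toluene: both count as about the same as in the gas phase. SMD raises the barrier by 0.4 kcal/mol in acetonitrile and raises it by 0.6 kcal/mol in toluene: the first counts as about the same as in the gas phase. Between the conductor-like model and SMD the barrier differs most for acetonitrile: by 0.9 kcal/mol, SMD's being the higher.

The charges are IAO charges. The labelled atoms are C2, C4, C6 and N8, the four ring atoms of the drawn reactant: at them C6-C2 breaks, C6-C4 and N8-C2 each rise to a double bond, and C4-N8 drops to a single bond. Signs aside, the labelled atoms bear about as much charge at the transition state as at the reactant end of the path. In every 100 steps computed alike whose labelled atoms bear about as much charge, signs aside, at the transition state, acetonitrile in the conductor-like model lowers the barrier in 51, raises it in 16 and leaves it about the same in 33: this step belongs to the 33 with about the same barrier; in SMD acetonitrile leaves this step's barrier about the same.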